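I start with what is drawn. The first molecule, `CO[C:4]1=[CH:8]C[CH:2]=[CH:7]1`, is a ring of five carbons with a methoxy group on C4. C4 is doubly bonded to C8, and C2 is doubly bonded to C7. C4 and C7 are joined by a single bond, and a methylene carbon links C8 to C2. So C8 and C2 are the two ends of a diene, and the methoxy group stands on the atom next to C8. The neighbours of C2 are C7 and the methylene carbon. The second molecule, `N#C/[CH:1]=[CH:5]\C#N`, is a short chain: C1 and C5 share a double bond, and each carries one cyano group. The two cyano groups are drawn cis.

Now I commit to the bonds. C8 must bond to C1, and C2 must bond to C5. Two new bonds form. C4-C7 rises to a double bond. C8-C4, C7-C2 and C1-C5 each drop to a single bond. The reacting atoms make a ring of six at the transition state.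

Where is the fork? The list of bonds is the same on both paths, and the paths go by two names, exo and endo. The exo path ends at `CO[C:4]1=[CH:7][C@@H:2]2C[C@H:8]1[C@@H:1](C#N)[C@H:5]2C#N` and the endo path at `CO[C:4]1=[CH:7][C@@H:2]2C[C@H:8]1[C@H:1](C#N)[C@@H:5]2C#N`. The two drawings differ only at C1 and C5.

The forecaster pictured both cyano groups lying over the diene carbons on the endo path. It reasoned that their orbitals could mix with those of the diene and ease that transition state. The forecaster judged that the small, linear cyano groups would pay very little for this arrangement. It thought that the compact methylene bridge would give the exo path little relief. The forecaster expected that the endo path would have the lower barrier.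

Energies are given in electronic energy at ωB97M-V/def2-TZVP//B3LYP-D3(BJ)/def2-SVP in the gas phase, unless something else is named, and a barrier is counted from the separated molecules. On the height of the two barriers, the blind forecast that the endo path would have the lower barrier does not hold: the barrier in electronic energy above the separated molecules at ωB97M-V/def2-TZVP//B3LYP-D3(BJ)/def2-SVP in the gas phase on the exo path, 10.2 kcal/mol, and that on the endo path, 9.2 kcal/mol, are about the same.

Now I walk each path to its saddle point. I take the exo path first. The optimised structure has C8-C1 at 2.14 Å and C2-C5 at 2.23 Å at the exo transition state. I turn to the endo path. Its saddle point has C8-C1 at 2.16 Å and C2-C5 at 2.31 Å at the endo transition state.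

I set the two barriers side by side once more. The barrier in electronic energy above the separated molecules at ωB97M-V/def2-TZVP//B3LYP-D3(BJ)/def2-SVP in the gas phase of the endo path and that of the exo path lie 1.0 kcal/mol apart, which counts as about the same. For the verdict on the two paths, the endo path and the exo path lie too close to name a winner.

What still separates the two transition states? I look at the bond from C2 to C5. In the calculation, C2-C5 at the exo transition state, 2.23 Å, is shorter than that bond at the endo transition state, 2.31 Å. Length is one measure of a forming bond, and I want another. Bond orders are Wiberg bond orders in the IAO basis, at B3LYP-D3(BJ)/def2-SVP. Taking C2-C5 again, the share of its change in bond order that C2-C5 has made at the exo transition state, 38%, is larger than that at the endo transition state, 32%. On the other forming bond, the two paths are about the same in the C8-C1 distance and the share of its change in bond order that C8-C1 has made, all at the transition state.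

Now I go to the end of each path. Each product is a bicycle with a one-carbon bridge, and the methoxy group stays on C4. Comparing the two ends, the reaction energy in electronic energy between the separate, relaxed molecules of the two sides at ωB97M-V/def2-TZVP//B3LYP-D3(BJ)/def2-SVP in the gas phase on the exo path, -33.8 kcal/mol, and that on the endo path, -34.6 kcal/mol, are about the same.

One last pair of barriers remains. The barrier in electronic energy above the separated molecules at B3LYP-D3(BJ)/def2-SVP in the gas phase on the endo path, 3.9 kcal/mol, is lower than that on the exo path, 5.4 kcal/mol.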